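The 2-furyl member: `C[N+:8]([B-:6](F)(F)[CH2:4][C:2](c1ccco1)=[CH2:5])=[CH2:1]>>C[N:8]([B:6](F)F)[CH2:1][CH2:5][C:2](c1ccco1)=[CH2:4]`

The 2-fluorophenyl member: `C[N+:8]([B-:6](F)(F)[CH2:4][C:2](c1ccccc1F)=[CH2:5])=[CH2:1]>>C[N:8]([B:6](F)F)[CH2:1][CH2:5][C:2](c1ccccc1F)=[CH2:4]`

Taken from left to right as drawn, each of the two reactions is a transfer of the allyl group from boron to the imine carbon within the adduct of an allylborane with an imine, over a ring of six, giving an aminoborane.

Swap one group and one reaction becomes the other: C2 carries a 2-furyl ring in the 2-furyl member and a 2-fluorophenyl ring in the 2-fluorophenyl member. The 2-furyl ring has five atoms, one of them oxygen; the 2-fluorophenyl ring has six carbons, with fluorine on the carbon next to the one bonded to C2.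

The left-hand side of each reaction is a single molecule. N8 carries a formal plus charge, a methyl group, a double bond to the methylene carbon C1 and a single bond to B6. B6 carries a formal minus charge, two fluorines and a bond to C4. C4 is bonded to C2, and C2 is double-bonded to the methylene carbon C5.

The right-hand side is also a single molecule, an aminoborane with neither formal charge. C5-C1 is the new bond, and C4-B6 breaks. C5-C2 drops to a single bond, C2-C4 rises to a double bond, and N8-C1 drops to a single bond. C4 is now the methylene end of the chain.

On both sides of each reaction the changed group sits on C2, an atom whose own bonds to C4 and C5 change. C2 is next to C5, which gains the new bond, and next to C4, which loses its bond to boron.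

Lower means more negative or less positive, and a lower member is named only where the two differ by more than 1.0 kcal/mol; the four reaction energies are electronic energies, computed for the gas phase; the same structures, those optimised at B3LYP-D3(BJ)/def2-SVP, are used at both levels; right-hand side less left-hand side, taken between the reactant and the product, each at its lowest located minimum: that is either member's reaction energy.

At B3LYP-D3(BJ)/def2-SVP, -23.4 kcal/mol is computed as the reaction energy of the 2-furyl member, -25.1 kcal/mol as that of the 2-fluorophenyl member: the 2-fluorophenyl member is lower in reaction energy by 1.7 kcal/mol.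

The 2-furyl member has a reaction energy of -22.2 kcal/mol at B3LYP-D3(BJ)/def2-TZVP, the 2-fluorophenyl member one of -23.8 kcal/mol; the difference comes to 1.6 kcal/mol, and the lower value belongs to the 2-fluorophenyl member.

The difference, the 2-fluorophenyl member's reaction energy less the 2-furyl member's, is itself a reaction energy: that of a formal exchange, the 2-fluorophenyl member's reaction run forwards and the 2-furyl member's run backwards.

From B3LYP-D3(BJ)/def2-SVP to B3LYP-D3(BJ)/def2-TZVP, +1.2 kcal/mol is the shift of the 2-furyl member's reaction energy and +1.3 kcal/mol that of the 2-fluorophenyl member's; the difference reads -1.7 kcal/mol at B3LYP-D3(BJ)/def2-SVP and -1.6 kcal/mol at B3LYP-D3(BJ)/def2-TZVP and so changes by 0.1 kcal/mol.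

For 182 counted pairs from 134 reactions of the class, a pair's difference changes by a median of 0.4 kcal/mol, against 0.9 kcal/mol for a reaction energy alone, both as sizes; in eight pairs out of ten the change is 0.8 kcal/mol or less; a lower member is named at B3LYP-D3(BJ)/def2-SVP in 102 pairs; at B3LYP-D3(BJ)/def2-TZVP that member stays lower in 90, gives way in none, and the call is too close in 12; this pair is one of the pairs counted for the class.

If a pair is a new one of this class, the difference at B3LYP-D3(BJ)/def2-TZVP can be put equal to the one at B3LYP-D3(BJ)/def2-SVP, a rule that is off by 0.8 kcal/mol or less eight times out of ten; the ranking is kept in 90 of 102 ranked pairs; for a single reaction energy the median shift is 0.9 kcal/mol: at least twice a difference's 0.4 kcal/mol; the counts compare one setting with the other and give no verdict on either level.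

This pair's own difference changes by 0.1 kcal/mol between the two settings, within the rule's 0.8 kcal/mol; at B3LYP-D3(BJ)/def2-SVP as at B3LYP-D3(BJ)/def2-TZVP, the lower reaction energy belongs to the 2-fluorophenyl member.

How often such an estimate holds was counted on some computed cases of the class; for further cases it may hold less often.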